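The question is what barrier the step `[CH2:9]=[N+:1]=[N-:5].Fc1cc(F)cc(C[C:7]#[CH:2])c1>>Fc1cc(F)cc(C[C:7]2=[CH:2][CH2:9][N:1]=[N:5]2)c1` has, and what value that barrier takes in each kind of energy.

As drawn, C9 is the carbon end of the diazo group and carries two hydrogens. It is bonded to N1, which bears the positive formal charge, and N1 is bonded to the terminal N5, which bears the negative one. In the other molecule, C2 is the terminal alkyne carbon with its one hydrogen. C7 is the inner alkyne carbon, and it bears a methylene group that links it to a phenyl ring with two fluorines, each meta to that link. The product shows two new bonds, C9-C2 and N5-C7, so a ring closes. That ring has five atoms: C7, C2, C9, N1 and N5. In it, C9-N1 drops to a single bond, and C2-C7 is drawn double where the alkyne has a triple bond.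

As drawn, from left to right, this step is a 1,3-dipolar cycloaddition of a diazo compound to an alkyne.

Two questions stand open. How high does the saddle point lie, and what happens to that number as each kind of energy replaces the one before?

Unless something else is named, barriers are counted from the separated molecules and given in electronic energy, in the gas phase, at ωB97M-V/def2-TZVP//B3LYP-D3(BJ)/def2-SVP. The starting figure is a barrier of 16.7 kcal/mol at ωB97M-V/def2-TZVP//B3LYP-D3(BJ)/def2-SVP in the gas phase, in electronic energy, above the separated molecules. With zero-point vibrations included, the number becomes a barrier of 18.2 kcal/mol at ωB97M-V/def2-TZVP//B3LYP-D3(BJ)/def2-SVP in the gas phase, in electronic energy with zero-point energy, above the separated molecules. The next kind of energy gives a barrier of 17.6 kcal/mol at ωB97M-V/def2-TZVP//B3LYP-D3(BJ)/def2-SVP in the gas phase, in enthalpy, above the separated molecules. Going on to the harmonic treatment of the free energy, the calculation finds a barrier of 28.0 kcal/mol at ωB97M-V/def2-TZVP//B3LYP-D3(BJ)/def2-SVP in the gas phase, in free energy (harmonic, 1 atm), above the separated molecules.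

The treatment of low modes after Grimme places each vibration's entropy between that of a harmonic oscillator and that of a free rotor, closer to the rotor the softer the vibration, while zero-point energy and enthalpy stay harmonic. Treated that way, the saddle point has a barrier of 29.4 kcal/mol at ωB97M-V/def2-TZVP//B3LYP-D3(BJ)/def2-SVP in the gas phase, in free energy (low modes after Grimme, 1 atm), above the separated molecules.

The standard state remains. With it changed, the harmonic treatment comes to a barrier of 26.1 kcal/mol at ωB97M-V/def2-TZVP//B3LYP-D3(BJ)/def2-SVP in the gas phase, in free energy (harmonic, 1 M), above the separated molecules, and the treatment after Grimme comes to a barrier of 27.5 kcal/mol at ωB97M-V/def2-TZVP//B3LYP-D3(BJ)/def2-SVP in the gas phase, in free energy (low modes after Grimme, 1 M), above the separated molecules.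

The step shows a reaction energy of -50.7 kcal/mol at B3LYP-D3(BJ)/def2-SVP in the gas phase, in electronic energy, between the minima at the two ends of the path. The step has a reaction energy of -54.1 kcal/mol at ωB97M-V/def2-TZVP//B3LYP-D3(BJ)/def2-SVP in the gas phase, in electronic energy, between the minima at the two ends of the path.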